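`c1ccc(C[C@H:4]2[CH:5]=[CH:3][CH2:6]2)cc1>>c1ccc(C/[CH:4]=[CH:5]/[CH:3]=[CH2:6])cc1`

`c1ccc(O[C@@H:4]2[CH:5]=[CH:3][CH2:6]2)cc1>>c1ccc(O/[CH:4]=[CH:5]/[CH:3]=[CH2:6])cc1`

As drawn, from left to right, either reaction is an electrocyclic ring opening of a cyclobutene.

The four-membered carbon ring with its one double bond is common to both reactants, and each ring carries one substituent that ends in a phenyl ring. Within the ring, C5 and C3 are the doubly bonded carbons, C6 is a methylene carbon, and C4 is the saturated carbon that bears the substituent and one hydrogen. The reacting atoms and their bond changes are the same in the benzyl member and the phenoxy member. The C4-C6 bond breaks, and the ring opens there. In the same step, C5-C3 drops to a single bond, C4-C5 rises to a double bond, and C3-C6 rises to a double bond. The one group that is changed is the link between C4 and the phenyl ring: a methylene carbon in the benzyl member, an oxygen atom in the phenoxy member. That link atom is bonded directly to C4, an atom that loses its bond to C6, so the changed group sits on a reacting atom. Each product is an open-chain diene with a terminal methylene carbon at C6 and a trans double bond between C4 and C5, and the link atom and phenyl ring stay on C4.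

The zero of both barriers is the reactant at its lowest located minimum; electronic energy and the gas phase apply to every barrier here; no lower barrier is named where the two lie within 1.0 kcal/mol; the geometries come from B3LYP-D3(BJ)/def2-SVP for both levels.

At B3LYP-D3(BJ)/def2-SVP one finds a barrier of 33.4 kcal/mol for the benzyl member and of 27.0 kcal/mol for the phenoxy member: the phenoxy member has the lower barrier, by 6.4 kcal/mol.

The benzyl member comes to a barrier of 31.2 kcal/mol at B3LYP-D3(BJ)/def2-TZVP, the phenoxy member to one of 25.8 kcal/mol; the gap is 5.4 kcal/mol, and the lower barrier is the phenoxy member's.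

Between B3LYP-D3(BJ)/def2-SVP and B3LYP-D3(BJ)/def2-TZVP the two barriers move by -2.2 kcal/mol (the benzyl member) and -1.2 kcal/mol (the phenoxy member); taken as the phenoxy member's barrier less the benzyl member's, the gap is -6.4 kcal/mol at B3LYP-D3(BJ)/def2-SVP and -5.4 kcal/mol at B3LYP-D3(BJ)/def2-TZVP, a move of 1.0 kcal/mol.

For the 177 pairs counted in this class, which 120 reactions make up, a gap moves by 0.1 kcal/mol in the median where a barrier moves by 2.2 kcal/mol (sizes alone), and by 0.4 kcal/mol or less in eight pairs of ten; the order that is called at B3LYP-D3(BJ)/def2-SVP, in 110 pairs, stands at B3LYP-D3(BJ)/def2-TZVP in 98, is turned round in none and is too close to call in 12; this pair is one of those counted.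

As for a further pair of this class, what the gap is at B3LYP-D3(BJ)/def2-SVP serves as the estimate at B3LYP-D3(BJ)/def2-TZVP, and eight of ten stay within 0.4 kcal/mol of that; a barrier by itself moves by 2.2 kcal/mol in the median, at least twice as far as a gap (0.1 kcal/mol); these numbers leave aside how near either level comes to the truth.

This pair's own move of the gap, 1.0 kcal/mol, lies beyond the 0.4 kcal/mol that covers eight cases of ten; and the order stands: the lower barrier is the phenoxy member's at B3LYP-D3(BJ)/def2-SVP and at B3LYP-D3(BJ)/def2-TZVP.

How often such an estimate holds was counted on some computed cases of the class; for further cases it may hold less often.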